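Student: What happens when this little ring opens, and how high is the climb?

Tutor: Let us begin with the drawing: `CO[C:3]1=[N:9][C@@H:5](c2c(F)c(F)c(F)c(F)c2F)[CH2:7]1>>CO[C:3](/[N:9]=[CH:5]/c1c(F)c(F)c(F)c(F)c1F)=[CH2:7]`. A methoxy group sits on C3, and C3 carries the double bond to N9. A pentafluorophenyl ring sits on C5, beside one hydrogen, and C5 is bonded to N9. C7 is a bare methylene, bonded to C3 and to C5. The reactant's ring has four atoms.

The step drawn here, read from left to right, is a four-electron ring opening of a 1-azetine.

Now compare the two sides of the arrow. C7-C5 breaks, and that is the one bond drawn as lost outright. C7-C3 rises to a double bond, and so does N9-C5, while C3-N9 drops to a single bond. The product is an open chain: C7 has become a terminal methylene, and N9 stands between C3 and C5. The methoxy group and the pentafluorophenyl ring stay on the atoms that carried them.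

That leaves some open questions. How far has C7-C5 stretched at the saddle point? How far have the other three bonds moved by then? As C7 and C5 part, what becomes of the charge on each?

One definition helps here: by bond order is meant the Wiberg bond order in the IAO basis, by charge the IAO charge, at B3LYP-D3(BJ)/def2-SVP. The calculation starts with C7-C5 measuring 1.57 Å at the reactant end of the path and arrives at C7-C5 measuring 2.17 Å at the transition state. The breaking bond there shows a C7-C5 bond order of 0.53, and C7-C5 has covered 49% of the way to its product bond order. Around it, the ring bonds stand at a C7-C3 bond order of 1.26, an N9-C5 bond order of 1.28 and a C3-N9 bond order of 1.48.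

Where between reactant and product does this saddle point lie? The transition state is central. Does anything interrupt the way there? The path runs in one stage.

Now the two carbons that part. The ring holds -0.29 e on C7 at the reactant end of the path and -0.38 e on C7 at the transition state. Its partner across the breaking bond has 0.01 e on C5 at the reactant end of the path and 0.04 e on C5 at the transition state.

That brings us to your second question, the height of the climb. Here energies are given in electronic energy at ωB97M-V/def2-TZVP//B3LYP-D3(BJ)/def2-SVP in the gas phase, unless something else is named, and a barrier is counted from the minimum at the reactant end of the path. For this opening the calculation gives a barrier in electronic energy above the minimum at the reactant end of the path at ωB97M-V/def2-TZVP//B3LYP-D3(BJ)/def2-SVP in the gas phase that comes to 37.2 kcal/mol.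

And where does the step end? It ends with an 8.9 kcal/mol reaction energy in electronic energy between the minima at the two ends of the path at ωB97M-V/def2-TZVP//B3LYP-D3(BJ)/def2-SVP in the gas phase.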